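`COC(OC)[C:8]1([C:4](=O)[N:2]=[N+:3]=[N-:7])CC1`

In the reactant as drawn, a three-membered carbon ring is present. C8 is a member of that ring and carries two further groups: a dimethoxymethyl group and the carbonyl carbon C4. C4 bears the carbonyl oxygen and N2, the inner end of a chain of three nitrogens, N2, N3 and N7, with formal charges on N3 and N7. The step as drawn is `COC(OC)[C:8]1([C:4](=O)[N:2]=[N+:3]=[N-:7])CC1>>COC(OC)[C:8]1([N:2]=[C:4]=O)CC1.[N:3]#[N:7]`. As drawn, from left to right, this step is a Curtius rearrangement. Reading the two sides against each other, C8-N2 forms, while C8-C4 and N2-N3 break. C4-N2 rises to a double bond. N3 and N7 leave as dinitrogen, drawn with a triple bond, and the carbonyl oxygen stays on C4. The ring and the dimethoxymethyl group appear unchanged on the product side.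

The drawings leave the energies open. How high is the saddle point above the reactant? What reaction energy belongs to the step? And by how much do these numbers differ from level to level? The saddle point and the minima on both sides were optimised at B3LYP-D3(BJ)/def2-SVP, and each further level in this discussion is a single point on those structures. For the energies that now enter, the level is B3LYP-D3(BJ)/def2-SVP in the gas phase and the energies are given in electronic energy, unless something else is named; a barrier is counted from the reactant at its lowest located minimum. The geometry's own level yields a 38.0 kcal/mol barrier in electronic energy above the reactant at its lowest located minimum at B3LYP-D3(BJ)/def2-SVP in the gas phase. For the two sides of the step, the calculation arrives at a reaction energy of -43.5 kcal/mol in electronic energy between the separate, relaxed molecules of the two sides at B3LYP-D3(BJ)/def2-SVP in the gas phase.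

The basis set is the first thing to change, with the functional kept. One single point gives a 33.3 kcal/mol barrier in electronic energy above the reactant at its lowest located minimum at B3LYP-D3(BJ)/6-31G(d)//B3LYP-D3(BJ)/def2-SVP in the gas phase. Beside that barrier stands a reaction energy of -44.4 kcal/mol in electronic energy between the separate, relaxed molecules of the two sides at B3LYP-D3(BJ)/6-31G(d)//B3LYP-D3(BJ)/def2-SVP in the gas phase. Going from B3LYP-D3(BJ)/def2-SVP to B3LYP-D3(BJ)/6-31G(d)//B3LYP-D3(BJ)/def2-SVP, in electronic energy in the gas phase, lowers the barrier, counted from the reactant at its lowest located minimum, by 4.7 kcal/mol. A second basis set provides a 32.9 kcal/mol barrier in electronic energy above the reactant at its lowest located minimum at B3LYP-D3(BJ)/def2-TZVP//B3LYP-D3(BJ)/def2-SVP in the gas phase. Its counterpart for the two sides is a reaction energy of -48.3 kcal/mol in electronic energy between the separate, relaxed molecules of the two sides at B3LYP-D3(BJ)/def2-TZVP//B3LYP-D3(BJ)/def2-SVP in the gas phase. Going from B3LYP-D3(BJ)/def2-SVP to B3LYP-D3(BJ)/def2-TZVP//B3LYP-D3(BJ)/def2-SVP, in electronic energy in the gas phase, lowers the barrier, counted from the reactant at its lowest located minimum, by 5.1 kcal/mol.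

Two levels with other functionals remain, and the first of them also differs from the geometry's level in its basis set. That level returns a 34.8 kcal/mol barrier in electronic energy above the reactant at its lowest located minimum at M06-2X/6-31G(d)//B3LYP-D3(BJ)/def2-SVP in the gas phase. The two sides of the step are then separated by a reaction energy of -49.0 kcal/mol in electronic energy between the separate, relaxed molecules of the two sides at M06-2X/6-31G(d)//B3LYP-D3(BJ)/def2-SVP in the gas phase. Going from B3LYP-D3(BJ)/def2-SVP to M06-2X/6-31G(d)//B3LYP-D3(BJ)/def2-SVP, in electronic energy in the gas phase, lowers the barrier, counted from the reactant at its lowest located minimum, by 3.2 kcal/mol. The last level keeps the basis set of the geometry and changes the functional alone. Its single point comes to a 43.2 kcal/mol barrier in electronic energy above the reactant at its lowest located minimum at PBE0-D3(BJ)/def2-SVP//B3LYP-D3(BJ)/def2-SVP in the gas phase. For the two sides, the calculation has a reaction energy of -39.2 kcal/mol in electronic energy between the separate, relaxed molecules of the two sides at PBE0-D3(BJ)/def2-SVP//B3LYP-D3(BJ)/def2-SVP in the gas phase. Going from B3LYP-D3(BJ)/def2-SVP to PBE0-D3(BJ)/def2-SVP//B3LYP-D3(BJ)/def2-SVP, in electronic energy in the gas phase, raises the barrier, counted from the reactant at its lowest located minimum, by 5.2 kcal/mol.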